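The forecaster saw the two drawn ends of the step, `O=C1[C@@H]2C[C@@H]2[O:2][CH2:3]1>>[H][H].[O-]C1=[C:3]=[O+:2][C@H]2C[C@@H]12`, together with the list of bonds that change. It saw no energy, no distance and no bond order from any calculation.

What do the structures themselves say? The reactant `O=C1[CH2:3][O:2][C@H]2C[C@@H]12` carries a methylene carbon, C3, which is bonded to the ring oxygen O2 and to the carbonyl carbon. C3 holds two hydrogen atoms, H3a and H3b. In this step C3-H3a breaks and C3-H3b breaks. H3a-H3b forms, and dihydrogen leaves. What remains is drawn as `[O-]C1=[C:3]=[O+:2][C@H]2C[C@@H]12`, with a positive formal charge on O2 and a negative one on the former carbonyl oxygen. The reacting atoms C3, H3a and H3b make up a ring of three atoms at the saddle point.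

How high did the forecaster expect the climb to be? The forecaster reasoned that two carbon-hydrogen bonds would have to stretch while the bond between the hydrogens was still unformed. It reasoned that the neighbouring oxygen and the carbonyl group could help the emerging divalent carbon. The forecaster judged that separating charge with no surrounding medium would outweigh that help. It therefore expected a very costly step.

Where on the path did it expect the saddle point? The forecaster thought that the product side would lie high in energy, so the transition state should look like the product. It guessed a late transition state.

Which distances did it expect there? The forecaster pictured an uneven departure, in which one hydrogen would be further out than the other. It expected C3-H3a to be clearly stretched and H3a-H3b to be close to its final length.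

Now to the geometry of the calculation. At the start the calculation gives a C3-H3a distance of 1.11 Å at the reactant end of the path and a C3-H3b distance of 1.10 Å. The saddle point shows lengths of 0.89 Å for H3a-H3b and 1.98 Å for C3-H3a and 1.38 Å for C3-H3b at the transition state. For the two carbon-hydrogen bonds, C3-H3b at the transition state, 1.38 Å, is shorter than C3-H3a, 1.98 Å. In the free dihydrogen the calculation gives an H3a-H3b distance of 0.76 Å at the product end of the path.

How far have the bonds changed at that point? For what comes next, the charges are IAO charges and the bond orders are of Wiberg's kind, in the IAO basis, at B3LYP-D3(BJ)/def2-SVP. According to the calculation, H3a-H3b has made 54% of its change in bond order at the transition state, and C3-H3a has made 66% of its change in bond order. For the remaining bond, C3-H3b has made 55% of its change in bond order. Over the set, on average the three forming and breaking bonds stand at 59% of their change in bond order. The bond to the ring oxygen takes part as well: the calculation finds C3-O2 with a bond order of 1.35.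

What does the motion across the saddle point look like? The calculation finds a single imaginary frequency of 710i cm-1. Within it, of the stretching of the three forming and breaking bonds in the imaginary mode, C3-H3a makes up 46%, and of the stretching of the three forming and breaking bonds in the imaginary mode, C3-H3b makes up 44%. As for the course of the step, the path has a single stage.

What does the step cost? Here energies are given in electronic energy at ωB97M-V/def2-TZVP//B3LYP-D3(BJ)/def2-SVP in the gas phase, unless something else is named, and a barrier is counted from the minimum at the reactant end of the path. The calculation gives a 91.4 kcal/mol barrier in electronic energy above the minimum at the reactant end of the path at ωB97M-V/def2-TZVP//B3LYP-D3(BJ)/def2-SVP in the gas phase. For the step from end to end it gives a reaction energy of 80.5 kcal/mol in electronic energy between the minima at the two ends of the path at ωB97M-V/def2-TZVP//B3LYP-D3(BJ)/def2-SVP in the gas phase.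

The guesses can now be taken one at a time. On the energy: the blind forecast of 98.0 kcal/mol for the barrier in electronic energy above the minimum at the reactant end of the path at ωB97M-V/def2-TZVP//B3LYP-D3(BJ)/def2-SVP in the gas phase came out 6.6 kcal/mol too high. On the place of the saddle point: the blind forecast that the transition state would be late does not hold: this is a central transition state. On the new bond: the blind forecast of 1.05 Å for H3a-H3b at the transition state came out 0.16 Å too long. On the carbon-hydrogen bond: the forecast of 1.55 Å for C3-H3a came out 0.43 Å too short.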